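Student: How close can one get to the barrier and the transition state of this rearrangement from the drawn structures alone?

Tutor: Let us follow somebody who tried. On seeing the structures, the forecaster thought of a sigmatropic shift of a diene that would pass through one ring-shaped transition state with no intermediate. Here is the reaction with its labels: `COC(OC)[C@@H:3]([CH2:2][CH:5]=[CH2:4])[CH:8]=[CH2:1]>>COC(OC)/[CH:3]=[CH:8]/[CH2:1][CH2:4][CH:5]=[CH2:2]`. In the reactant, C3 carries the dimethoxymethyl group, the vinyl group C8-C1 and the allyl chain that begins at C2. Read from the drawing, C2-C3 breaks and C4-C1 forms. C5-C2 rises to a double bond, and so does C3-C8. C4-C5 drops to a single bond, and so does C8-C1.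

The forecaster reasoned that the dimethoxymethyl group on C3 would weaken the breaking bond somewhat. It reasoned further that this group should push the geometry toward the dissociative side, so that the breaking bond would be stretched beyond the forming one. The product was expected to be the more stable side, since its inner alkene would be better substituted than a terminal one. From a reaction of that kind the forecaster concluded that the transition state would be central. The barrier was expected to lie somewhat under that of the unsubstituted parent diene.

Now the calculation, beginning with geometry. The reacting atoms form a ring of six atoms at the saddle point, in a chair shape, and the path has a single stage. The optimised saddle point has C4-C1 measuring 2.10 Å at the transition state, on the way to C4-C1 measuring 1.54 Å at the product end of the path. For this new bond, the blind forecast of 1.95 Å for C4-C1 at the transition state is 0.15 Å shorter than the calculated value and counts as a hit. The bond that is given up starts with C2-C3 measuring 1.55 Å at the reactant end of the path, and the saddle point shows C2-C3 measuring 2.09 Å at the transition state. The forecast of 2.05 Å for C2-C3 is 0.04 Å shorter than the calculated value and counts as a hit.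

Next comes the question of how far along the path the saddle point lies. A word on definitions: the bond orders are of Wiberg's kind, in the IAO basis and the charges are IAO charges, at B3LYP-D3(BJ)/def2-SVP. By that count C4-C1 stands at 47% of its change in bond order at the transition state, and C2-C3 stands at 52% of its change in bond order. The other four bonds of the ring can be read beside them. The computed structure has a bond order of 1.44 for C5-C2, a bond order of 1.41 for C3-C8 and a bond order of 1.45 for C4-C5. The ring is completed by a bond order of 1.45 for C8-C1. On the position of the saddle point, then, the blind forecast that the transition state would be central holds: the saddle point is central.

What remains is the height of the climb. Throughout, the level is ωB97M-V/def2-TZVP//B3LYP-D3(BJ)/def2-SVP in the gas phase and the energies are given in electronic energy, unless something else is named; a barrier is counted from the minimum at the reactant end of the path. The two ends of the path are separated by a reaction energy of 1.0 kcal/mol in electronic energy between the minima at the two ends of the path at ωB97M-V/def2-TZVP//B3LYP-D3(BJ)/def2-SVP in the gas phase. The functional matters for the climb: keeping the structures of the saddle point and of the minima on both sides as B3LYP-D3(BJ)/def2-SVP gave them, the barrier in electronic energy above the minimum at the reactant end of the path in the gas phase is 31.8 kcal/mol at B3LYP-D3(BJ)/def2-SVP, 31.6 kcal/mol at B3LYP-D3(BJ)/def2-TZVP, 35.8 kcal/mol at M06-2X/def2-TZVP, 38.1 kcal/mol at ωB97X-D/def2-TZVP and 37.9 kcal/mol at ωB97M-V/def2-TZVP. A continuum medium was tried as well: going from the gas phase to the SMD (solvation model based on density) continuum model of toluene at B3LYP-D3(BJ)/def2-SVP, in electronic energy, moves the barrier, counted from the reactant at its lowest located minimum, by 0.2 kcal/mol, which counts as about the same. The value to set against the estimate is a barrier of 37.9 kcal/mol in electronic energy above the minimum at the reactant end of the path at ωB97M-V/def2-TZVP//B3LYP-D3(BJ)/def2-SVP in the gas phase. As to the height, the blind forecast of 31.0 kcal/mol for the barrier in electronic energy above the minimum at the reactant end of the path at ωB97M-V/def2-TZVP//B3LYP-D3(BJ)/def2-SVP in the gas phase lies 6.9 kcal/mol under the calculated value.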